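The ring of atoms in which the bonds change belongs to the reaction `CC(=O)[CH:9]=[N+:4]=[N-:8].CCO[C:2](C)=[CH2:5]>>CCO[C@@:2]1(C)[N:8]=[N:4][C@@H:9](C(C)=O)[CH2:5]1`: at the saddle point, C9, N4, N8, C2 and C5 make up a ring of five reacting atoms. As drawn, from left to right, this step is a 1,3-dipolar cycloaddition of a diazo compound to an alkene.

The diazo compound is diazoacetone, `CC(=O)[CH:9]=[N+:4]=[N-:8]`. Its chain of three atoms runs C9, N4, N8, with two double bonds as drawn, a formal positive charge on N4 and a formal negative charge on N8. C9 is the carbon end of this chain. It carries one hydrogen and an acetyl group, so the carbonyl carbon of a ketone stands directly next to C9. N8 is the terminal nitrogen and carries no substituent. The alkene is the enol ether `[CH2:5]=[C:2](C)OCC`, and C2 and C5 share its double bond. C5 is a methylene end with two hydrogens and no other group. C2 carries an ethoxy group, whose oxygen is bonded directly to C2, and a methyl group, so both substituents of the alkene stand on the same carbon.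

Two bonds form in this step. The new bond C9-C5 joins the carbon end of the diazo chain to the methylene end of the alkene. The new bond N8-C2 joins the terminal nitrogen to the carbon bearing the ethoxy and methyl groups. C9-N4 drops to a single bond. C5-C2 drops to a single bond. Between N4 and N8 the structures show a double bond on both sides of the arrow, and the formal charges of the diazo group are absent from the product.

The product, `CCO[C@:2]1(C)[CH2:5][C@H:9](C(C)=O)[N:4]=[N:8]1`, is a pyrazoline. Its five-membered ring holds three carbons and two nitrogens, in the sequence C2, N8, N4, C9, C5. Each substituent remains on its atom: C9 bears the acetyl group and its hydrogen, C2 bears the ethoxy and methyl groups, and C5 is a ring methylene between C2 and C9. C2 and C9 are stereocentres as drawn. All atoms of both reactants are present in the product. A bond's progress is the share made of its change in Wiberg bond order from end to end of the path; the energies, electronic, in the gas phase, at B3LYP-D3(BJ)/def2-SVP, count from the complex of the two partners. The barrier comes to 22.5 kcal/mol, the reaction energy to -19.4 kcal/mol. The saddle point has C9-C5 at 2.19 Å (bond order 0.37) and N8-C2 at 2.28 Å (bond order 0.29). The 657 steps of its class, computed alike, have a median of 34% for how far the two forming bonds have come at the saddle point, and eight of ten lie between 27% and 39%; here it is 35% on the mean: this step lies inside that span. Of these steps the half with a reaction energy of -23.3 kcal/mol or under has its saddle points at a median of 32%, the other half at 37%: in this class the bonds have come less far at the saddle points of the more downhill steps; this step is of the less downhill half. Beside two other classes computed alike, from the most downhill on, each with its median reaction energy and the median of how far the bonds have come at its saddle points: 196 steps of the kind a retro-Diels-Alder loss of dinitrogen from the bicyclic adduct of an azine and an alkene: -35.2 kcal/mol, 39%; this step's own class, 657 steps: -23.3 kcal/mol, 34%; 409 steps of the kind a retro-hetero-Diels-Alder loss of carbon dioxide from a 3,6-dihydro-2-pyranone to a diene: -0.4 kcal/mol, 53%. Within 7 points of the median of this step's class: there lie eight of ten or more of its steps, and so much a next step of the class has to allow for; less far the more downhill that next step is. For steps of this kind the more reliable ωB97M-V/def2-TZVP puts the reaction energy about 8 kcal/mol lower than B3LYP-D3(BJ)/def2-SVP does, which would make it about -27 kcal/mol for this step. At ωB97M-V/def2-TZVP the median reaction energy for this step's class would be about -31 kcal/mol in place of -23.3 kcal/mol.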